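On one side stands `c1ccc([N-:6][N+:9]#[CH:7])cc1`. N6 carries a phenyl group, N9 sits between N6 and C7, and C7 carries one hydrogen. On the other side stands `CC[C:4](C)=[CH2:5]`. C4 carries a methyl and an ethyl group, and C5 is a bare methylene end. The whole step is drawn as `c1ccc([N-:6][N+:9]#[CH:7])cc1.CC[C:4](C)=[CH2:5]>>CC[C@@:4]1(C)[N:6](c2ccccc2)[N:9]=[CH:7][CH2:5]1`.

As drawn, from left to right, this step is a 1,3-dipolar cycloaddition of a nitrile imine to an alkene.

Which bonds change? The new bonds C7-C5 and N6-C4 close a five-membered ring, C5-C4, drawn double, drops to a single bond, and C7-N9, drawn triple, drops to a double bond.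

What barrier would the structures lead one to expect? The forecaster reasoned that a high-energy dipole should have a low intrinsic barrier. It reasoned that the two alkyl groups on C4 would raise that barrier somewhat above the value for a bare terminal alkene.

How high is the climb? One convention comes before any number: the setting, unless another is named: electronic energy, ωB97M-V/def2-TZVP//B3LYP-D3(BJ)/def2-SVP, the gas phase, with a barrier measured from the separated molecules. The calculation places the saddle point at a 6.8 kcal/mol barrier at ωB97M-V/def2-TZVP//B3LYP-D3(BJ)/def2-SVP in the gas phase, in electronic energy, above the separated molecules. The blind forecast of 12.0 kcal/mol for the barrier in electronic energy above the separated molecules at ωB97M-V/def2-TZVP//B3LYP-D3(BJ)/def2-SVP in the gas phase proved 5.2 kcal/mol too high.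

Does that number depend on the kind of energy? Zero-point energy is the vibrational energy that a molecule keeps even in its lowest vibrational state. Adding it brings a 7.5 kcal/mol barrier at ωB97M-V/def2-TZVP//B3LYP-D3(BJ)/def2-SVP in the gas phase, in electronic energy with zero-point energy, above the separated molecules. Enthalpy brings a 7.3 kcal/mol barrier at ωB97M-V/def2-TZVP//B3LYP-D3(BJ)/def2-SVP in the gas phase, in enthalpy, above the separated molecules. Free energy brings a 19.4 kcal/mol barrier at ωB97M-V/def2-TZVP//B3LYP-D3(BJ)/def2-SVP in the gas phase, in free energy (harmonic, 1 atm), above the separated molecules. A separate treatment of the low modes brings a 20.6 kcal/mol barrier at ωB97M-V/def2-TZVP//B3LYP-D3(BJ)/def2-SVP in the gas phase, in free energy (low modes after Grimme, 1 atm), above the separated molecules. Changing the standard state brings a 17.5 kcal/mol barrier at ωB97M-V/def2-TZVP//B3LYP-D3(BJ)/def2-SVP in the gas phase, in free energy (harmonic, 1 M), above the separated molecules, and with the low modes treated apart, an 18.7 kcal/mol barrier at ωB97M-V/def2-TZVP//B3LYP-D3(BJ)/def2-SVP in the gas phase, in free energy (low modes after Grimme, 1 M), above the separated molecules.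

What do other levels make of the same structures? Keeping the structures of the saddle point and of the minima on both sides as B3LYP-D3(BJ)/def2-SVP gave them, the barrier in electronic energy above the separated molecules in the gas phase is 2.4 kcal/mol at B3LYP-D3(BJ)/def2-SVP, 4.5 kcal/mol at PBE0-D3(BJ)/def2-TZVP, 5.4 kcal/mol at ωB97X-D/6-311+G(d,p), 7.5 kcal/mol at ωB97X-D/def2-TZVP and 6.8 kcal/mol at ωB97M-V/def2-TZVP. Each can also be read as a shift. Set against B3LYP-D3(BJ)/def2-SVP, PBE0-D3(BJ)/def2-TZVP//B3LYP-D3(BJ)/def2-SVP raises the barrier, counted from the separated molecules, by 2.1 kcal/mol; both barriers are in electronic energy in the gas phase. Likewise, set against B3LYP-D3(BJ)/def2-SVP, ωB97X-D/6-311+G(d,p)//B3LYP-D3(BJ)/def2-SVP raises the barrier, counted from the separated molecules, by 3.0 kcal/mol; both barriers are in electronic energy in the gas phase. In the same way, set against B3LYP-D3(BJ)/def2-SVP, ωB97X-D/def2-TZVP//B3LYP-D3(BJ)/def2-SVP raises the barrier, counted from the separated molecules, by 5.1 kcal/mol; both barriers are in electronic energy in the gas phase.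

What does a surrounding medium do? The barrier, counted from the separated molecules, rises by 1.6 kcal/mol on the way from the gas phase into a conductor-like polarizable continuum model of acetonitrile, at B3LYP-D3(BJ)/def2-SVP, in electronic energy; the barrier, counted from the separated molecules, rises by 1.2 kcal/mol on the way from the gas phase into the SMD (solvation model based on density) continuum model of acetonitrile, at B3LYP-D3(BJ)/def2-SVP, in electronic energy. A second pair of models comes next: the barrier, counted from the separated molecules, moves by 0.9 kcal/mol on the way from the gas phase into a conductor-like polarizable continuum model of toluene, at B3LYP-D3(BJ)/def2-SVP, in electronic energy: the two values count as about the same; the barrier, counted from the separated molecules, moves by 0.8 kcal/mol on the way from the gas phase into the SMD (solvation model based on density) continuum model of toluene, at B3LYP-D3(BJ)/def2-SVP, in electronic energy: the two values count as about the same.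

Where does the step lead? The forecaster expected a strongly negative reaction energy, since two pi bonds would be traded for two sigma bonds.

The path has a reaction energy of -60.4 kcal/mol at ωB97M-V/def2-TZVP//B3LYP-D3(BJ)/def2-SVP in the gas phase, in electronic energy, between the minima at the two ends of the path. It also has a reaction energy of -54.6 kcal/mol at B3LYP-D3(BJ)/def2-SVP in the gas phase, in electronic energy, between the minima at the two ends of the path. The step has a reaction energy of -67.1 kcal/mol at ωB97M-V/def2-TZVP//B3LYP-D3(BJ)/def2-SVP in the gas phase, in electronic energy, between the separate, relaxed molecules of the two sides. The blind forecast of -52.0 kcal/mol for the reaction energy in electronic energy between the separate, relaxed molecules of the two sides at ωB97M-V/def2-TZVP//B3LYP-D3(BJ)/def2-SVP in the gas phase proved 15.1 kcal/mol too high.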